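`FC(F)(F)c1ccc([C:8]#[N+:1][CH2-:6])cc1.FC(F)(F)[C:4]#[N:3]`

Reading this as someone who makes molecules, I look at the one place that changes: the group on C8. Five groups are tried there: 4-(trifluoromethyl)phenyl, difluoromethyl, methoxymethyl, 2-fluorophenyl and 3-(trifluoromethyl)phenyl. One drawing shows the reaction, here for the 4-(trifluoromethyl)phenyl member: `FC(F)(F)c1ccc([C:8]#[N+:1][CH2-:6])cc1.FC(F)(F)[C:4]#[N:3]>>FC(F)(F)c1ccc([C:8]2=[N:1][CH2:6][N:3]=[C:4]2C(F)(F)F)cc1`. The other members differ from it at the group on C8 alone, as in `[CH2-][N+]#CCOC` for methoxymethyl and `[CH2-][N+]#Cc1ccccc1F` for 2-fluorophenyl.

Every member starts from the same three-atom chain of C8, N1 and C6, with a triple bond from C8 to N1, a plus charge on N1 and a minus charge on C6. The partner is always `[N:3]#[C:4]C(F)(F)F`, with a trifluoromethyl group on C4 and a triple bond from C4 to N3. Two new bonds form: C8-C4 and C6-N3. C4-N3, drawn triple in the partner, is drawn double in the product, and C8-N1 also drops from triple to double. The product as drawn has a five-membered ring of three carbons and two nitrogens, and the varied group is a substituent on that ring.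

The varied group sits directly on C8, the atom that takes up the new carbon-carbon bond. Going by the drawings, the members fall into two sets. In three of them C8 carries a benzene ring. The 2-fluorophenyl group has its fluorine on the ring carbon next to the point of attachment, the 3-(trifluoromethyl)phenyl group has its trifluoromethyl group one ring carbon along from there, and the 4-(trifluoromethyl)phenyl group has it straight across the ring from the point of attachment. In the other two C8 carries a saturated carbon: the difluoromethyl group has two fluorines on that carbon, and the methoxymethyl group has an oxygen on it, with a methyl group beyond the oxygen.

Three things are open. How high is the climb for each group? Does anything else change from member to member along with it? And what does the structure at the top of the climb look like?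

Now the energies. The setting, unless another is named: electronic energy, ωB97M-V/def2-TZVP//B3LYP-D3(BJ)/def2-SVP, the gas phase, with a barrier measured from the complex of the two partners. Computed for all five groups, the members line up in rising order of the barrier in electronic energy above the complex of the two partners at ωB97M-V/def2-TZVP//B3LYP-D3(BJ)/def2-SVP in the gas phase: the methoxymethyl member, 3.3 kcal/mol, and the 2-fluorophenyl member, 3.4 kcal/mol, and the 3-(trifluoromethyl)phenyl member, 3.8 kcal/mol, and the 4-(trifluoromethyl)phenyl member, 3.8 kcal/mol, about the same; the difluoromethyl member, 5.8 kcal/mol. The series covers a range of 2.5 kcal/mol between the lowest and the highest value of the barrier in electronic energy above the complex of the two partners at ωB97M-V/def2-TZVP//B3LYP-D3(BJ)/def2-SVP in the gas phase in the series.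

Does the reaction energy change from member to member along with the barrier? In the calculation the five stand in rising order of the reaction energy in electronic energy between the minima at the two ends of the path at ωB97M-V/def2-TZVP//B3LYP-D3(BJ)/def2-SVP in the gas phase: the 4-(trifluoromethyl)phenyl member, -68.0 kcal/mol, and the 3-(trifluoromethyl)phenyl member, -67.9 kcal/mol, and the methoxymethyl member, -67.8 kcal/mol, about the same; the difluoromethyl member, -66.6 kcal/mol, and the 2-fluorophenyl member, -66.2 kcal/mol, about the same.

Next, the structure at the top of the climb. How long are the two forming bonds there? In rising order of the length of C8-C4 at the transition state: the difluoromethyl member, 2.19 Å, and the methoxymethyl member, 2.20 Å, about the same; the 2-fluorophenyl member, 2.24 Å, and the 3-(trifluoromethyl)phenyl member, 2.25 Å, and the 4-(trifluoromethyl)phenyl member, 2.25 Å, about the same. In rising order of the length of C6-N3 at the transition state: the 2-fluorophenyl member, 2.52 Å, and the 3-(trifluoromethyl)phenyl member, 2.55 Å, and the 4-(trifluoromethyl)phenyl member, 2.55 Å, and the difluoromethyl member, 2.55 Å, about the same; the methoxymethyl member, 2.67 Å.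

Distances are one measure, and bond orders are another. The bond orders are of Wiberg's kind, in the IAO basis, at B3LYP-D3(BJ)/def2-SVP. How far along the path does the top of the climb come? The transition state is early in all five members.

What do the two new bonds look like in the two members with a saturated carbon on C8? C8-C4 stands at 22% of its change in bond order at the transition state of the methoxymethyl member, and C6-N3 stands at 12% of its change in bond order. C8-C4 stands at 24% of its change in bond order at the transition state of the difluoromethyl member, and C6-N3 stands at 15% of its change in bond order. For the three members with a benzene ring on C8, the averages are enough: the two forming bonds have made 18% of their change in bond order on average at the transition state of the 2-fluorophenyl member; the two forming bonds have made 18% of their change in bond order on average at the transition state of the 4-(trifluoromethyl)phenyl member; the two forming bonds have made 18% of their change in bond order on average at the transition state of the 3-(trifluoromethyl)phenyl member.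

How evenly do the two new bonds change in each member? The optimised structures have a synchronicity of 0.72 at the transition state of the methoxymethyl member and a synchronicity of 0.77 at the transition state of the difluoromethyl member. Beside these stand a synchronicity of 0.77 at the transition state of the 2-fluorophenyl member, a synchronicity of 0.77 at the transition state of the 4-(trifluoromethyl)phenyl member and a synchronicity of 0.77 at the transition state of the 3-(trifluoromethyl)phenyl member.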